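`O=[C:2]([CH:5]=[N+:4]=[N-:1])[CH2:7]c1ccccn1`

Read the groups off the drawing with me: the carbonyl carbon C2 stands between the diazo carbon C5 and the methylene carbon C7, as you see in `O=[C:2]([CH:5]=[N+:4]=[N-:1])[CH2:7]c1ccccn1>>[N:1]#[N:4].O=[C:2]=[CH:5][CH2:7]c1ccccn1`. As drawn, from left to right, this step is a Wolff rearrangement. What is the molecule on the left? It is a diazo ketone, `[N-:1]=[N+:4]=[CH:5][C:2](=O)[CH2:7]c1ccccn1`. C5 bears one hydrogen and the chain of N4 and N1, with a formal positive charge on N4 and a formal negative charge on N1. C7 bears two hydrogens and a six-membered ring with one nitrogen, joined through the ring carbon next to that nitrogen. And what do you find on the right? You have two molecules: molecular nitrogen, `[N:1]#[N:4]`, made of N1 and N4, and the ketene `O=[C:2]=[CH:5][CH2:7]c1ccccn1`, in which C2 keeps its oxygen. Which bond is new? C7-C5 forms, and it links the methylene carbon to the former diazo carbon. Which bonds are gone? C7-C2 breaks, and C5-N4 breaks. Between atoms that stay bonded, C2-C5 rises to a double bond, and N4-N1 rises to a triple bond. A reaction energy is the difference between the separate, relaxed molecules of the two sides; the comparison is of electronic energies in the gas phase; the geometries come from B3LYP-D3(BJ)/def2-SVP and stay the same at both levels. This step's reaction energy is -19.5 kcal/mol at B3LYP-D3(BJ)/def2-SVP and -31.5 kcal/mol at ωB97M-V/def2-TZVP: the reaction energy shifts by -12.0 kcal/mol. Within the class, over 110 counted steps, the shift has its median at -11.2 kcal/mol; -12.1 kcal/mol to -10.9 kcal/mol holds eight of ten; this step is among those counted and lies inside that span. As to a further step of the class, take 11.2 kcal/mol off the value at B3LYP-D3(BJ)/def2-SVP, and the result estimates that step's reaction energy at ωB97M-V/def2-TZVP, give or take 0.9 kcal/mol, that span's farthest reach from its median; the margin is on the shift between the two levels alone, not on how accurate either level is. On this step: -19.5 kcal/mol less 11.2 kcal/mol gives -30.7 kcal/mol, against -31.5 kcal/mol at ωB97M-V/def2-TZVP; the two values lie 0.8 kcal/mol apart, inside the margin.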